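The forecaster had the drawn structures, the bonds that change, the level and the medium to go on, and not one number from the calculation. The step in front of it was this: `CC(C)C/[CH:2]=[CH:7]/[CH2:5][O:8][C:3](C)=[NH:6]>>CC(C)C[C@H:2]([NH:6][C:3](C)=[O:8])[CH:7]=[CH2:5]`. The step drawn here, read from left to right, is a [3,3]-sigmatropic rearrangement of an allylic imidate to an amide (the Overman type).

Take the left side first. C3 carries a methyl group, a double bond to N6 and a single bond to O8. O8 is joined to C5, a methylene carbon, and C5 is joined to C7. C7 is double-bonded to C2, and C2 carries the isobutyl group. On the right side, N6 is bonded to both C2 and C3, C3 is double-bonded to O8, and a double bond between C7 and C5 closes the chain. So N6-C2 forms and O8-C5 breaks. Along the way C3-O8 rises to a double bond and N6-C3 drops to a single bond, while C5-C7 rises to a double bond and C7-C2 drops to a single bond.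

From these structures the forecaster reasoned that turning an imidate into an amide should make the step strongly downhill, with a carbon-oxygen double bond and amide conjugation to gain. It concluded that the transition state should be early. It expected the new bond to nitrogen to be only partly made and the old bond to oxygen to be only moderately stretched. It guessed a length for each of the two. The forecaster argued that the climb should have to pay for breaking a strong carbon-oxygen sigma bond and disturbing two pi systems at once. It reasoned that the imidate carbon would get little help from a plain methyl group. It expected the alkyl group on C2 to help only modestly. With that it guessed one figure for the barrier.

Now the calculation, which locates a saddle point with a single imaginary frequency of 457i cm-1, and the path runs in one stage. At that point the six reacting atoms form a ring, lying roughly as in the chair form of cyclohexane.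

Start with the bond that breaks. The path opens with O8-C5 measuring 1.44 Å at the reactant end of the path. The saddle point then has O8-C5 measuring 1.93 Å at the transition state. The forecast of 1.90 Å for O8-C5 proved 0.03 Å too short, which counts as a hit.

Now the bond that forms. The saddle point has N6-C2 measuring 2.14 Å. The forecast of 2.05 Å for N6-C2 proved 0.09 Å too short, which counts as a hit. The finished bond comes to N6-C2 measuring 1.47 Å at the product end of the path.

Lengths are one measure, and electrons on each bond are another. The bond orders are of Wiberg's kind, in the IAO basis and the charges are IAO charges, at B3LYP-D3(BJ)/def2-SVP. The saddle point carries an N6-C2 bond order of 0.33 at the transition state and an O8-C5 bond order of 0.41. Around C3 sit a C3-O8 bond order of 1.35 and an N6-C3 bond order of 1.53. Along the three-carbon part sit a C5-C7 bond order of 1.42 and a C7-C2 bond order of 1.45.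

Charge on the oxygen runs from O8 with a charge of -0.35 e at the reactant end of the path to O8 with a charge of -0.45 e at the transition state. On the nitrogen the comparison runs from N6 with a charge of -0.52 e at the reactant end of the path to N6 with a charge of -0.47 e at the transition state.

How far has the step come at the saddle point? N6-C2 stands at 35% of its change in bond order, and O8-C5 stands at 55% of its change in bond order. On average the two forming and breaking bonds stand at 45% of their change in bond order. The structure carries a synchronicity of 0.77 at the transition state. The blind forecast that the transition state would be early does not hold: the saddle point is central.

That leaves the energies. Unless something else is named, barriers are counted from the reactant at its lowest located minimum and given in electronic energy, in the gas phase, at ωB97M-V/def2-TZVP//B3LYP-D3(BJ)/def2-SVP. Between the two ends of the step the calculation has a reaction energy of -15.7 kcal/mol at ωB97M-V/def2-TZVP//B3LYP-D3(BJ)/def2-SVP in the gas phase, in electronic energy, between the reactant and the product, each at its lowest located minimum. The climb comes out as a 40.8 kcal/mol barrier at ωB97M-V/def2-TZVP//B3LYP-D3(BJ)/def2-SVP in the gas phase, in electronic energy, above the reactant at its lowest located minimum. The blind forecast of 30.0 kcal/mol for the barrier in electronic energy above the reactant at its lowest located minimum at ωB97M-V/def2-TZVP//B3LYP-D3(BJ)/def2-SVP in the gas phase proved 10.8 kcal/mol too low.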